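`C[C@:7]1(c2ccccc2F)[CH2:1][C:5](=O)[O:9]1>>C[C:7](c1ccccc1F)=[CH2:1].O=[C:5]=[O:9]` is the 2-fluorophenyl member, and `CCC[C@@:7]1(C)[CH2:1][C:5](=O)[O:9]1>>CCC[C:7](C)=[CH2:1].O=[C:5]=[O:9]` is the propyl member. Taken from left to right as drawn, each of the two reactions is a loss of carbon dioxide from a beta-lactone ([2+2] cycloreversion to an alkene).

Both reactions have the same four-membered ring on the left-hand side, made up of C1, C5, O9 and C7; in both, C7 carries a methyl group, C1 is a methylene carbon and C5 carries a carbonyl oxygen outside the ring. The right-hand side of each reaction is two molecules: carbon dioxide, which holds C5 and O9, and an alkene, which holds C1 and C7. C1-C5 and C7-O9 are gone on the right-hand side; these are the two ring bonds that join the atoms of one product to those of the other. C1-C7 rises to a double bond, and O9-C5 rises to a double bond. The one group changed is the remaining substituent on C7. In the 2-fluorophenyl member it is a benzene ring bound through one ring carbon, with fluorine on the neighbouring ring carbon; in the propyl member it is an unbranched chain of three carbons bound through its end carbon. On the left-hand side that group sits on C7, a ring atom whose bonds change. On the right-hand side it sits on C7 at one end of the alkene double bond, and carbon dioxide carries no part of it.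

Lower means more negative or less positive, and a lower member is named only where the two differ by more than 1.0 kcal/mol; for both members the reaction energy is taken between the separate, relaxed molecules of the two sides, right-hand side less left-hand side; the reaction energies compared are electronic ones, for the gas phase; the structures of reactants and products were optimised once, at B3LYP-D3(BJ)/def2-SVP, and both levels use them. At B3LYP/def2-SVP, -10.8 kcal/mol is computed as the reaction energy of the 2-fluorophenyl member, -9.3 kcal/mol as that of the propyl member; the 2-fluorophenyl member's reaction energy is the lower of the two, by 1.5 kcal/mol. Taken at B3LYP-D3(BJ)/def2-SVP, the reaction energy is -6.7 kcal/mol in the 2-fluorophenyl member's case and -6.1 kcal/mol in the propyl member's: too close to call, the difference being 0.6 kcal/mol. The difference, the propyl member's reaction energy less the 2-fluorophenyl member's, is itself a reaction energy: that of a formal exchange, the propyl member's reaction run forwards and the 2-fluorophenyl member's run backwards. The 2-fluorophenyl member's reaction energy shifts by +4.1 kcal/mol between B3LYP/def2-SVP and B3LYP-D3(BJ)/def2-SVP; the propyl member's shifts by +3.2 kcal/mol; the difference reads +1.5 kcal/mol at B3LYP/def2-SVP and +0.6 kcal/mol at B3LYP-D3(BJ)/def2-SVP and so changes by 0.9 kcal/mol. In this class, where 196 pairs of 106 reactions are counted, a reaction energy shifts by 4.1 kcal/mol in the median, a difference by 0.2 kcal/mol (sizes only); eight in ten differences change by 0.6 kcal/mol at most; of 140 pairs with a lower member at B3LYP/def2-SVP, that member is still the lower at B3LYP-D3(BJ)/def2-SVP in 138, the other one in none, and the call is too close in 2; this pair is one of the pairs counted for the class. For one more pair from the class, no correction is applied: the difference at B3LYP/def2-SVP is taken over at B3LYP-D3(BJ)/def2-SVP, and eight times out of ten that misses by 0.6 kcal/mol or less; of the 140 ranked pairs the ranking survives in 138; single reaction energies are shifted at least twice as much, 4.1 kcal/mol against 0.2 kcal/mol in the median; agreement between the two settings is counted; the accuracy of either level is a separate matter. This pair's own difference changes by 0.9 kcal/mol between the two settings, outside the rule's 0.6 kcal/mol; the ranking that can be given at B3LYP/def2-SVP, with the 2-fluorophenyl member lower, is too close to call at B3LYP-D3(BJ)/def2-SVP.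

How often such an estimate holds was counted on some computed cases of the class; for further cases it may hold less often.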